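A: Look at the step `CC[C:7](=O)[O:1]/[C:9](C)=[N:8]/C>>CC[C:7](=O)[N:8](C)[C:9](C)=[O:1]`. On the left, C7 carries an ethyl group and a carbonyl oxygen, and O1 links it to C9. C9 bears a methyl group and is double bonded to N8, which bears a methyl group of its own. The four atoms C7, O1, C9 and N8 form one chain.

B: And on the right?

A: N8 carries its methyl group, C7 and C9, and O1 sits on C9 alone. So N8-C7 forms and O1-C7 breaks. C9-O1 rises to a double bond, and C9-N8 drops to a single bond.

B: What do we call it?

A: The step drawn here, read from left to right, is a Mumm rearrangement.

B: One molecule stands on the left, so there are no two partners to keep apart. How high is the barrier, and from which point do we count it?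

A: Unless something else is named, an energy here is an electronic energy at ωB97M-V/def2-TZVP on geometries from B3LYP-D3(BJ)/def2-SVP in the gas phase, and a barrier is counted from the reactant at its lowest located minimum. For this molecule, the calculation finds a barrier of 19.8 kcal/mol in electronic energy above the reactant at its lowest located minimum at ωB97M-V/def2-TZVP//B3LYP-D3(BJ)/def2-SVP in the gas phase.

B: Does the path itself start from that same structure? What number belongs to the minimum at its reactant end?

A: That minimum is a starting point of its own. The same saddle point stands at a barrier of 17.3 kcal/mol in electronic energy above the minimum at the reactant end of the path at ωB97M-V/def2-TZVP//B3LYP-D3(BJ)/def2-SVP in the gas phase.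

B: Now keep the geometries and change the method. What does each level give for the climb?

A: The barrier in electronic energy above the reactant at its lowest located minimum in the gas phase, always with the saddle point and the minima on both sides as optimised at B3LYP-D3(BJ)/def2-SVP, comes to 18.3 kcal/mol at B3LYP-D3(BJ)/def2-SVP, 19.3 kcal/mol at B3LYP/6-31G(d), 19.5 kcal/mol at ωB97X-D/def2-TZVP and 19.8 kcal/mol at ωB97M-V/def2-TZVP.

B: And measured against the level that produced the geometries?

A: For one of these levels, going from B3LYP-D3(BJ)/def2-SVP to ωB97X-D/def2-TZVP//B3LYP-D3(BJ)/def2-SVP, in electronic energy in the gas phase, raises the barrier, counted from the reactant at its lowest located minimum, by 1.2 kcal/mol.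

B: Where does the step lead, once C7 sits on N8?

A: The step has a reaction energy of -18.3 kcal/mol in electronic energy between the minima at the two ends of the path at ωB97M-V/def2-TZVP//B3LYP-D3(BJ)/def2-SVP in the gas phase. The calculation also shows a reaction energy of -20.9 kcal/mol in electronic energy between the minima at the two ends of the path at B3LYP-D3(BJ)/def2-SVP in the gas phase.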